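Read the bonds off the drawing, `C[Si](C)(C)C[C:1]1=[CH:5][S:7][C@H:3]1C>>C[Si](C)(C)C/[C:1](=[CH:3]\C)[CH:5]=[S:7]`: S7-C3 has to break, and nowhere do two unbonded atoms join. The remaining changes lie in the drawn bond orders. S7-C5 rises to a double bond, C1-C3 rises to a double bond, and C5-C1 drops to a single bond.

The step drawn here, read from left to right, is a four-electron ring opening of a 2H-thiete.

What sits where? The reactant is a four-membered ring with one sulfur atom. The ring runs from C1 through C5 to S7, on to C3 and back to C1. C3, the carbon that lets go of sulfur, carries a methyl group and a hydrogen. C5 carries a hydrogen, and C1 carries the trimethylsilylmethyl group, a methylene linked to silicon with its three methyl groups. In the product, sulfur stands at the end of a chain: S7 is doubly bonded to C5, and C5 hangs on C1, which is doubly bonded to C3, the carbon with the methyl group.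

So you have several questions to put. How long does S7-C3 get on the way to the transition state? Which end of that bond takes up the electrons? How high is the climb, and where does the step end?

Begin with the length. The calculation places S7-C3 at 1.89 Å at the reactant end of the path and S7-C3 at 2.45 Å at the transition state.

A word on terms for what comes next: charges are IAO charges and bond orders are Wiberg bond orders in the IAO basis, at B3LYP-D3(BJ)/def2-SVP. How far has the breaking bond come? S7-C3 has made 47% of its change in bond order at the transition state, with an S7-C3 bond order of 0.58. And the bonds around it, S7-C5, C1-C3 and C5-C1? This structure carries an S7-C5 bond order of 1.36, a C1-C3 bond order of 1.27 and a C5-C1 bond order of 1.54.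

Where between reactant and product does it stand? The saddle point is central, and the path has a single stage.

Now the electrons of the breaking bond. Which end takes them up? For sulfur the calculation has S7 with a charge of 0.07 e at the reactant end of the path and S7 with a charge of -0.10 e at the transition state. The carbon end shows C3 with a charge of -0.13 e at the reactant end of the path and C3 with a charge of -0.02 e at the transition state.

How high is the climb? The level is ωB97M-V/def2-TZVP//B3LYP-D3(BJ)/def2-SVP in the gas phase, the energies are given in electronic energy and a barrier is counted from the minimum at the reactant end of the path, unless something else is named. Level after level on the same structures (the saddle point and the minima on both sides, from B3LYP-D3(BJ)/def2-SVP), the barrier in electronic energy above the minimum at the reactant end of the path in the gas phase reads 21.8 kcal/mol at B3LYP-D3(BJ)/def2-SVP, 27.5 kcal/mol at M06-2X/def2-TZVP, 27.3 kcal/mol at ωB97X-D/def2-SVP, 27.9 kcal/mol at ωB97X-D/def2-TZVP and 27.6 kcal/mol at ωB97M-V/def2-TZVP.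

Does the medium touch that barrier? Going from the gas phase to the SMD (solvation model based on density) continuum model of acetonitrile at B3LYP-D3(BJ)/def2-SVP, in electronic energy, lowers the barrier, counted from the reactant at its lowest located minimum, by 1.5 kcal/mol. Turn to a second medium, and going from the gas phase to the SMD (solvation model based on density) continuum model of toluene at B3LYP-D3(BJ)/def2-SVP, in electronic energy, moves the barrier, counted from the reactant at its lowest located minimum, by 0.8 kcal/mol: the two values count as about the same.

Where does the step end? The calculation gives a reaction energy of -1.4 kcal/mol in electronic energy between the minima at the two ends of the path at ωB97M-V/def2-TZVP//B3LYP-D3(BJ)/def2-SVP in the gas phase.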